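`CC/[CH:1]=[CH:6]/[CH2:2][CH2:9]/[CH:4]=[CH:8]/C`

Notes to self on this rearrangement. C8-C1 forms and C9-C2 breaks; these are the only two bonds made or lost outright. Around them the drawn double bonds relocate: C4-C9 rises to a double bond, and C2-C6 rises to a double bond, while C8-C4 drops to a single bond and C6-C1 drops to a single bond. The starting diene is `CC/[CH:1]=[CH:6]/[CH2:2][CH2:9]/[CH:4]=[CH:8]/C`, with the two alkenes joined through the C2 and C9 methylene groups. The product is `CC[C@@H:1]([C@@H:8](C)[CH:4]=[CH2:9])[CH:6]=[CH2:2]`, where C1 and C8 have become neighbouring stereocentres, C1 carrying the ethyl group and C8 the methyl group, each next to a vinyl group. Whole step for reference: `CC/[CH:1]=[CH:6]/[CH2:2][CH2:9]/[CH:4]=[CH:8]/C>>CC[C@@H:1]([C@@H:8](C)[CH:4]=[CH2:9])[CH:6]=[CH2:2]`.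

At the saddle point the reacting atoms C1, C6, C2, C9, C4 and C8 form a ring of six atoms, and its shape is a boat.

What I want to keep on hand: how high is the barrier at the level of the geometries, what do the other levels give as single points on those same optimised structures, and by how much does each differ from the starting value?

Convention before any energy: the level is B3LYP-D3(BJ)/def2-SVP in the gas phase and the energies are given in electronic energy, unless something else is named; a barrier is counted from the reactant at its lowest located minimum.

For the barriers, with the saddle point and the minima on both sides kept as optimised at B3LYP-D3(BJ)/def2-SVP, the barrier in electronic energy above the reactant at its lowest located minimum in the gas phase comes to 42.1 kcal/mol at B3LYP-D3(BJ)/def2-SVP, 47.1 kcal/mol at B3LYP/def2-SVP, 47.8 kcal/mol at M06-2X/def2-TZVP, 49.8 kcal/mol at ωB97M-V/def2-TZVP, 49.6 kcal/mol at ωB97X-D/6-311+G(d,p) and 50.4 kcal/mol at ωB97X-D/def2-SVP.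

Now the reaction energies. With the geometry's own level the step has a reaction energy of 5.0 kcal/mol in electronic energy between the separate, relaxed molecules of the two sides at B3LYP-D3(BJ)/def2-SVP in the gas phase. Leaving the dispersion term out, I get a reaction energy of 8.3 kcal/mol in electronic energy between the separate, relaxed molecules of the two sides at B3LYP/def2-SVP//B3LYP-D3(BJ)/def2-SVP in the gas phase. Next in the list comes a reaction energy of 3.8 kcal/mol in electronic energy between the separate, relaxed molecules of the two sides at M06-2X/def2-TZVP//B3LYP-D3(BJ)/def2-SVP in the gas phase. After that stands a reaction energy of 3.4 kcal/mol in electronic energy between the separate, relaxed molecules of the two sides at ωB97M-V/def2-TZVP//B3LYP-D3(BJ)/def2-SVP in the gas phase. The two remaining single points yield a reaction energy of 3.5 kcal/mol in electronic energy between the separate, relaxed molecules of the two sides at ωB97X-D/6-311+G(d,p)//B3LYP-D3(BJ)/def2-SVP in the gas phase and a reaction energy of 4.3 kcal/mol in electronic energy between the separate, relaxed molecules of the two sides at ωB97X-D/def2-SVP//B3LYP-D3(BJ)/def2-SVP in the gas phase.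

Then the shifts against the geometry's own level, same order. On the dispersion term: at B3LYP-D3(BJ)/def2-SVP, in electronic energy, the D3(BJ) dispersion term lowers the barrier, counted from the reactant at its lowest located minimum, by 5.0 kcal/mol. In electronic energy in the gas phase, the change from B3LYP-D3(BJ)/def2-SVP to M06-2X/def2-TZVP//B3LYP-D3(BJ)/def2-SVP raises the barrier, counted from the reactant at its lowest located minimum, by 5.7 kcal/mol. In electronic energy in the gas phase, the change from B3LYP-D3(BJ)/def2-SVP to ωB97M-V/def2-TZVP//B3LYP-D3(BJ)/def2-SVP raises the barrier, counted from the reactant at its lowest located minimum, by 7.7 kcal/mol. In electronic energy in the gas phase, the change from B3LYP-D3(BJ)/def2-SVP to ωB97X-D/6-311+G(d,p)//B3LYP-D3(BJ)/def2-SVP raises the barrier, counted from the reactant at its lowest located minimum, by 7.5 kcal/mol. In electronic energy in the gas phase, the change from B3LYP-D3(BJ)/def2-SVP to ωB97X-D/def2-SVP//B3LYP-D3(BJ)/def2-SVP raises the barrier, counted from the reactant at its lowest located minimum, by 8.3 kcal/mol.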